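The groups at the reacting atoms can be read straight off the drawing: `C/[N:1]=[CH:2]/[CH:5]=[CH:9]\[O:4][C:6](=O)N1CCOCC1>>C[N:1](/[CH:2]=[CH:5]\[CH:9]=[O:4])[C:6](=O)N1CCOCC1`. As drawn, from left to right, this step is a 1,5-shift of an acyl group from oxygen to nitrogen. In the reactant, N1 is an imine nitrogen: it carries a methyl group and is double-bonded to C2. C2 bears one hydrogen and is joined by a single bond to C5. C5 and C9 each bear one hydrogen and are double-bonded to each other. C9 carries O4, an enol-type oxygen. O4 is bonded to C6, the carbonyl carbon of a carbamate, and C6 also carries the nitrogen of a morpholine ring. C6 passes from O4 to N1: N1-C6 forms and O4-C6 breaks. C9-O4 rises to a double bond, which gives an aldehyde at C9. C2-C5 rises to a double bond as well. N1-C2 and C5-C9 each drop to a single bond. In the product, N1 is an enamine nitrogen bearing the methyl group, C2 and C6, and C6 is the carbonyl carbon of a urea.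

Nothing was optimised in a solvent model: the gas-phase geometries are kept, and the energy in such a model is computed on them as they are; the barriers told here are electronic energies, all at B3LYP-D3(BJ)/def2-SVP; a barrier is counted from the reactant at its lowest located minimum. This step's barrier stands at 18.1 kcal/mol in the gas phase and at 17.4 kcal/mol in a conductor-like polarizable continuum model of acetonitrile, a shift of -0.7 kcal/mol with the change of medium. With 155 steps of this class counted, the shift of the barrier has -1.8 kcal/mol as its median and -2.9 kcal/mol to -0.5 kcal/mol as the span of eight in ten; this step is one of the counted; it lies within that span. With a further step of the class in view, take 1.8 kcal/mol off its barrier in the gas phase to estimate the one in the conductor-like model of acetonitrile; that estimate has a margin of 1.3 kcal/mol, the farthest that the span runs from its median; the margin speaks of the shift alone and leaves open whether the continuum model is right; more than half of the median shift is margin here (1.3 kcal/mol of 1.8 kcal/mol): the direction carries to a further step, the size much less so. Worked through for this step, 18.1 kcal/mol less 1.8 kcal/mol equals 16.3 kcal/mol; in the conductor-like model of acetonitrile the calculation finds 17.4 kcal/mol, and that leaves 1.1 kcal/mol, inside the margin; had nothing been taken off, only 0.7 kcal/mol would lie between the two: this step is served better without the rule.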